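Start with the groups on and next to the reacting atoms, read straight off the drawing: `CC(=O)[C:8]#[N+:9][O-:7].COC(OC)[CH:1]=[CH2:2]>>COC(OC)[C@@H:1]1[O:7][N:9]=[C:8](C(C)=O)[CH2:2]1`. The left partner is a nitrile oxide. C8 carries an acetyl group, and the carbonyl carbon of that group is its direct neighbour. C8 is triple-bonded to N9, N9 bears a formal positive charge, and O7 on N9 bears a formal negative charge. The chain C8, N9, O7 is three atoms long, with C8 and O7 as its two ends. The right partner is an alkene with two different ends. C2 is a plain methylene end with two hydrogens. C1 has one hydrogen and is joined to a carbon that bears two methoxy groups, an acetal carbon. That carbon stands next to the reacting atoms and is itself none of them.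

So what pairs with what? There are two ways to join the ends of the chain to the ends of the alkene, and the product as drawn, `COC(OC)[C@H:1]1[CH2:2][C:8](C(C)=O)=[N:9][O:7]1`, is the one that joins C8 to C2 and O7 to C1. The new bond C8-C2 forms and the new bond O7-C1 forms in the same step. C2-C1 drops to a single bond, and C8-N9 drops to a double bond. The product is a five-membered ring of O7, N9, C8, C2 and C1, with the formal charges on N9 and O7 gone. C1 is a stereocentre as drawn, holding hydrogen, O7, C2 and the acetal carbon. C8 is now a ring carbon that still carries the acetyl group. At the saddle point the reacting atoms form a ring of five atoms.

No structure was relaxed in a solvent: each number there rests on single points at the gas-phase geometries and is set against the gas phase; energies are electronic, at B3LYP-D3(BJ)/def2-SVP, the barrier counted from the complex of the two partners; 0.5 kcal/mol or less counts as about the same. For this addition the calculation gives a barrier of 11.3 kcal/mol in the gas phase. The carbonyl of the acetyl group is drawn unchanged in the product. For acetonitrile, the conductor-like model raises the barrier by 0.6 kcal/mol; SMD raises it by 0.6 kcal/mol. For toluene, the conductor-like model raises the barrier by 0.2 kcal/mol; SMD raises it by 0.3 kcal/mol: both count as about the same as in the gas phase. Both methoxy groups are still on the acetal carbon in the product. Between the two solvents in the conductor-like model the barrier differs by 0.4 kcal/mol, which counts as about the same. The charges are IAO charges. The labelled atoms are C8, N9 and O7 of the nitrile oxide and C1 and C2 of the alkene, and at them C8-C2 and O7-C1 form, C2-C1 drops to a single bond and C8-N9 drops to a double bond. At the transition state the labelled atoms bear 0.21 e less charge, signs aside, than at the reactant end of the path. Take 100 steps computed alike whose labelled atoms bear over 0.10 e less charge, signs aside, at the transition state: acetonitrile in the conductor-like model lowers the barrier in 31 of them, leaves it about the same in 36 and raises it in 33; this step is among the 33 with the higher barrier; in SMD acetonitrile raises this step's barrier.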